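`C[C:5]1(C)[CH:7]=[CH:6][CH:4]=[C:8](c2ccco2)[S:2]1`

A: Read the groups first. Two methyl groups sit on C5, the saturated ring carbon bonded to S2, and a furyl group sits on C8, the other ring carbon bonded to S2. The ring has six atoms, one of them sulfur. Here is the step: `C[C:5]1(C)[CH:7]=[CH:6][CH:4]=[C:8](c2ccco2)[S:2]1>>C[C:5](C)=[CH:7]/[CH:6]=[CH:4]\[C:8](c1ccco1)=[S:2]`.

B: Which bonds change, going from left to right?

A: S2-C5 breaks. S2-C8 rises to a double bond, C5-C7 rises to a double bond and C6-C4 rises to a double bond. C7-C6 drops to a single bond and C4-C8 drops to a single bond. As drawn, from left to right, this step is a six-electron ring opening of a 2H-thiopyran, in which the bond from sulfur to the saturated ring carbon breaks, to an open-chain thiocarbonyl compound with a cis middle double bond.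

B: What should one expect from the structures alone?

A: The forecaster pictured one cyclic transition state for the breaking of S2-C5 and the shift of the pi bonds, and it expected no intermediate and a path of one stage. The forecaster argued that the open thiocarbonyl compound should lie above the cyclic reactant, because a carbon-sulfur double bond should be a poor pi bond. The forecaster concluded that the transition state should resemble that product and be late, with S2-C5 already long.

B: And the height of the barrier?

A: The forecaster reasoned that the methyl groups on C5 should weaken the breaking bond and that the furyl group on C8 should stabilise the product; it judged the cost of the thiocarbonyl group to work against both.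

B: Then let us walk the path. On what footing do we read it?

A: The level is B3LYP-D3(BJ)/def2-SVP in the gas phase, the energies are given in electronic energy and a barrier is counted from the minimum at the reactant end of the path, unless something else is named. Also, by bond order is meant the Wiberg bond order in the IAO basis. The bond to watch is S2-C5. 5% of the way along the stretch of the path in which the bonds change, the electronic energy at B3LYP-D3(BJ)/def2-SVP in the gas phase lies 8.0 kcal/mol above the minimum at the reactant end of the path; S2-C5 measures 2.01 Å (bond order 0.88).

B: And S2-C5 at the next point we take?

A: 51% of the way along that stretch, the energy lies at 21.5 kcal/mol; S2-C5 measures 2.44 Å (bond order 0.52). The path goes on beyond the point at 51% of that stretch: the energy there is still 5.3 kcal/mol above the minimum at the product end of the path. The step carries a 16.2 kcal/mol reaction energy between the minima at the two ends of the path, in electronic energy at B3LYP-D3(BJ)/def2-SVP in the gas phase.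

B: Where does the transition state lie?

A: The transition state is reached at 70% of the stretch of the path in which the bonds change. As to its position, the blind forecast that the transition state would be late holds: at the transition state the breaking bond stands at 73% of its change in bond order; under 40% counts as early and over 60% as late, so it is late; the per cent of the stretch measures something else, the place on the way.

B: How high is that saddle point?

A: The saddle point carries a 31.5 kcal/mol barrier above the minimum at the reactant end of the path, in electronic energy at ωB97M-V/def2-TZVP//B3LYP-D3(BJ)/def2-SVP in the gas phase. The path itself carries a 23.1 kcal/mol barrier above the minimum at the reactant end of the path, in electronic energy at B3LYP-D3(BJ)/def2-SVP in the gas phase. The blind forecast of 30.0 kcal/mol for the barrier in electronic energy above the minimum at the reactant end of the path at B3LYP-D3(BJ)/def2-SVP in the gas phase was 6.9 kcal/mol too high.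

B: And the shape of the path?

A: The blind forecast that the path would run in one stage holds: the path has a single stage.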